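`C[C@@H:5]1[S:2][CH:6]=[C:9]1c1ccoc1`

Look at the drawing before you think about anything else. The reactant is a small ring of four atoms, one sulfur and three carbons, and it bears two groups. C5 is the saturated ring carbon: it carries the methyl group and one hydrogen, and it is bound to S2 and to C9. Right next to it, C9 carries the furyl group and is double-bonded to C6. C6 has only a hydrogen and is joined back to S2, so the sulfur sits between C5 and C6. Here is the step: `C[C@@H:5]1[S:2][CH:6]=[C:9]1c1ccoc1>>C/[CH:5]=[C:9](\c1ccoc1)[CH:6]=[S:2]`.

The step drawn here, read from left to right, is a four-electron ring opening of a 2H-thiete.

Which bonds have to change? S2-C5 breaks. C6-C9 drops to a single bond. C5-C9 rises to a double bond, and S2-C6 rises to a double bond. The ring is gone on the right of the arrow. You have an open chain there, with the methyl group at one end of the new carbon-carbon double bond, the furyl group at the other end of it, and the sulfur closing the chain as a thiocarbonyl group.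

What would you expect from the structures alone? Opening the small ring should help the reaction along. The new double bond, the thiocarbonyl group and the furyl ring were expected to line up in conjugation. The forecaster reasoned that the bond to sulfur would be long and weak. It reasoned that sulfur would take on thiocarbonyl character readily, and it thought that the lone pairs of sulfur would ease the reorganisation of the electrons. The methyl group and the furyl group should each stabilise the developing transition state a little. Against all this, the forecaster judged that a thiocarbonyl double bond would be weaker than a carbonyl double bond. The forecaster inferred a height for the barrier from these points. Bond breaking, the twist of the end groups and the shift of the pi electrons were expected to happen as one motion. The transition state should therefore lie midway along the path, and the reaction should pass as a single event with no intermediate.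

Now follow the atoms along the path, and keep your eye on the bond that breaks. Barriers are counted from the minimum at the reactant end of the path; unless something else is named they are given in electronic energy, in the gas phase, at B3LYP-D3(BJ)/def2-SVP. The bond orders are of Wiberg's kind, in the IAO basis. Take the opening of the stretch to begin with. At 3% of the stretch of the path in which the bonds change the electronic energy at B3LYP-D3(BJ)/def2-SVP in the gas phase is 10.0 kcal/mol above the minimum at the reactant end of the path, with S2-C5 at 2.05 Å (bond order 0.91).

Next go to the top of the climb and look at the same bond again. At 53% of that stretch the energy is 21.7 kcal/mol, with S2-C5 at 2.47 Å (bond order 0.57). The point at 53% of that stretch is not the path's end: its energy stands 25.6 kcal/mol above the minimum at the product end of the path. The whole step carries a reaction energy of -3.9 kcal/mol in electronic energy between the minima at the two ends of the path at B3LYP-D3(BJ)/def2-SVP in the gas phase.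

How far has the breaking bond come along its own change? S2-C5 is half changed at 54% of the stretch of the path in which the bonds change.

Where does the transition state lie? The transition state lies at 53% of that stretch. The blind forecast that the transition state would be central holds: judged by how far the bond changes have come, the transition state is central.

How high is the saddle point? The calculation gives a 21.7 kcal/mol barrier in electronic energy above the minimum at the reactant end of the path at B3LYP-D3(BJ)/def2-SVP in the gas phase, and beside it stands a 27.0 kcal/mol barrier in electronic energy above the minimum at the reactant end of the path at ωB97M-V/def2-TZVP//B3LYP-D3(BJ)/def2-SVP in the gas phase.

As for the height, the blind forecast of 27.0 kcal/mol for the barrier in electronic energy above the minimum at the reactant end of the path at B3LYP-D3(BJ)/def2-SVP in the gas phase lies 5.3 kcal/mol over the calculated value.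

And what of the shape of the path? The blind forecast that the path would run in one stage holds: the path has a single stage.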